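`CC[C:4]1=[CH:8][S:9][C:7](C)(C)[CH:1]=[CH:3]1>>CC/[C:4]([CH:8]=[S:9])=[CH:3]/[CH:1]=[C:7](C)C`

`CCOC(=O)[C:4]1=[CH:8][S:9][C:7](C)(C)[CH:1]=[CH:3]1>>CCOC(=O)/[C:4]([CH:8]=[S:9])=[CH:3]/[CH:1]=[C:7](C)C`

One class holds both reactions shown: taken from left to right as drawn, either one is a six-electron ring opening of a 2H-thiopyran, in which the bond from sulfur to the saturated ring carbon breaks, to an open-chain thiocarbonyl compound with a cis middle double bond.

The ethyl member carries an ethyl group on C4 where the ethoxycarbonyl member carries an ethoxycarbonyl group, and that is the single change between the two. On the left-hand side of each reaction stands a six-membered ring of five carbon atoms and one sulfur atom, one of the carbons saturated and bearing two methyl groups. Round the ring, C4 is joined to C8 by a double bond, C8 to S9, S9 to C7, C7 to C1, C1 to C3 by a double bond, and C3 to C4. On the right-hand side stands an open chain with the thiocarbonyl sulfur S9 at one end and C7 at the other. The bond S9-C7 is gone. The right-hand side has double bonds at S9-C8, C7-C1 and C3-C4, where the left-hand side has single bonds; it has single bonds at C4-C8 and C1-C3, where the left-hand side has double bonds. The changed group stands on C4 on both sides, directly on an atom whose bonds change. Neither S9 nor C7 is adjacent to C4 on either side.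

Both reaction energies are defined alike: the difference between the reactant and the product, each at its lowest located minimum, with the left-hand side subtracted; only the kind of energy changes; level and medium stay B3LYP-D3(BJ)/def2-SVP and the gas phase; reaction energies are ranked with their signs, the more negative being the lower, and not ranked at 1.0 kcal/mol or less apart; neither kind of energy has structures of its own: structures and harmonic frequencies are those of B3LYP-D3(BJ)/def2-SVP; each free energy is that of ideal gases at 1 atm and 298.15 K.

In electronic energy the ethyl member shows a reaction energy of 10.5 kcal/mol, the ethoxycarbonyl member one of 14.3 kcal/mol, so that the ethyl member lies 3.8 kcal/mol lower.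

In free energy the reaction energy of the ethyl member is 7.7 kcal/mol and that of the ethoxycarbonyl member 11.1 kcal/mol; the ethyl member's reaction energy is the lower of the two, by 3.4 kcal/mol.

The ethoxycarbonyl member's reaction energy less the ethyl member's equals the energy of an exchange on paper, in which the ethoxycarbonyl member's reaction runs forwards and the ethyl member's backwards.

The ethyl member's reaction energy shifts by -2.8 kcal/mol between electronic energy and free energy; the ethoxycarbonyl member's shifts by -3.2 kcal/mol; the difference reads +3.8 kcal/mol in electronic energy and +3.4 kcal/mol in free energy and so changes by 0.4 kcal/mol.

From 205 reactions of this class 222 pairs were formed and counted: by size, reaction energies shift by 2.8 kcal/mol in the median and differences change by 0.3 kcal/mol; eight in ten differences change by no more than 0.6 kcal/mol; 181 pairs can be ranked in electronic energy, and in free energy the ranking is unchanged in 171, reversed in none and lost, as too close, in 10; that count includes this pair.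

In the case of one more pair from this class, carry the difference in electronic energy over unchanged; eight times out of ten the difference in free energy lies within 0.6 kcal/mol of that; the lower member stays the lower in 171 of 181 pairs that can be ranked; one reaction energy alone shifts by 2.8 kcal/mol in the median, at least double the 0.3 kcal/mol of a difference; what is measured is the change of the kind of energy, not the error of the harmonic treatment.

Carried over unchanged, this pair's difference would be off by 0.4 kcal/mol, within the 0.6 kcal/mol allowed; the ethyl member stays the lower member, in electronic energy and in free energy.

How often such an estimate holds was counted on some computed cases of the class; for further cases it may hold less often.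

B3LYP-D3(BJ)/def2-SVP puts the electronic reaction energies too low: on the same geometries ωB97M-V/def2-TZVP gives +17.5 kcal/mol for the ethyl member and +21.1 kcal/mol for the ethoxycarbonyl member.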